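Take the drawing first: `COC(=O)[CH:6]=[N+:4]=[N-:9].C1COC([C:3]#[CH:1])O1>>COC(=O)[C@@H:6]1[N:4]=[N:9][CH:1]=[C:3]1C1OCCO1`. What sits on the reacting atoms? C6 carries a hydrogen and the methoxycarbonyl group, C3 carries the cyclic acetal of the alkyne `[CH:1]#[C:3]C1OCCO1`, and C1 carries only a hydrogen. N4 and N9 complete the diazo unit. C6-C3 and N9-C1 are the new bonds, so a ring closes, C6-N4 drops to a single bond, and C1-C3 drops from a triple to a double bond.

Now make one change. Swap the diazo partner for `CC[CH:6]=[N+:4]=[N-:9]`, and you have an ethyl group on C6 where the ester stood. The alkyne stays as it was. The change therefore sits directly on an atom that gains a bond. Call the two reactions the methoxycarbonyl member and the ethyl member.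

What would you predict from these drawings alone? The forecaster reasoned that the filled orbital of the dipole feeding the empty orbital of the alkyne should matter most. It reasoned that the dipole would react faster the more electron-rich C6 was. The forecaster expected the ethyl group to leave C6 nucleophilic, with a high-lying filled orbital. The methoxycarbonyl group should pull electron density from C6 into the carbonyl and lower that orbital. The forecaster argued that the ester would also stabilize the reactant. The forecaster concluded that the ethyl member would have the lower barrier. It guessed a definite figure for the gap as well.

Here the level is ωB97M-V/def2-TZVP//B3LYP-D3(BJ)/def2-SVP in the gas phase, energies are told in electronic energy and a barrier is measured from the complex of the two partners, save where something else is named. The blind forecast that the ethyl member would have the lower barrier holds: the barrier in electronic energy above the complex of the two partners at ωB97M-V/def2-TZVP//B3LYP-D3(BJ)/def2-SVP in the gas phase for the ethyl member, 15.6 kcal/mol, is lower than that for the methoxycarbonyl member, 21.6 kcal/mol. In the calculation, the barrier in electronic energy above the complex of the two partners at ωB97M-V/def2-TZVP//B3LYP-D3(BJ)/def2-SVP in the gas phase of the ethyl member lies 6.0 kcal/mol below that of the methoxycarbonyl member. On the size of that gap, the blind forecast of 3.0 kcal/mol for the gap by which the ethyl member would lie below the other, both barriers taken in electronic energy above the complex of the two partners at ωB97M-V/def2-TZVP//B3LYP-D3(BJ)/def2-SVP in the gas phase, came out 3.0 kcal/mol too small.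

Beside these you can set an 18.6 kcal/mol barrier in electronic energy above the complex of the two partners at B3LYP-D3(BJ)/def2-SVP in the gas phase for the methoxycarbonyl member. With it goes a 13.5 kcal/mol barrier in electronic energy above the complex of the two partners at B3LYP-D3(BJ)/def2-SVP in the gas phase for the ethyl member. And where does each step end? The reaction energy in electronic energy between the minima at the two ends of the path at ωB97M-V/def2-TZVP//B3LYP-D3(BJ)/def2-SVP in the gas phase for the ethyl member, -57.9 kcal/mol, is lower than that for the methoxycarbonyl member, -46.9 kcal/mol.

What do you find at the two transition states? Bond orders are Wiberg bond orders in the IAO basis and charges are IAO charges, at B3LYP-D3(BJ)/def2-SVP. The transition state is early in both members. Start with C6-C3, the bond at the atom you changed, then take N9-C1. The two members are about the same in the share of its change in bond order that C6-C3 has made, the share of its change in bond order that N9-C1 has made and the charge on C1, all at the transition state.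

So where do you look for a difference? Look at C6 itself: the charge on C6 at the transition state of the methoxycarbonyl member, -0.18 e, is more negative than that at the transition state of the ethyl member, -0.13 e. Across the forming bond you find -0.09 e on C3 at the transition state of the methoxycarbonyl member against -0.11 e on C3 at the transition state of the ethyl member. Now take N9, the atom at the other new bond. The charge on N9 at the transition state of the methoxycarbonyl member, -0.05 e, is more positive than that at the transition state of the ethyl member, -0.10 e.

Does the charge on N9 go along with the barrier here?

In this pair the lower barrier in electronic energy above the complex of the two partners at ωB97M-V/def2-TZVP//B3LYP-D3(BJ)/def2-SVP in the gas phase goes with the more negative charge on N9 at the transition state.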